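Notes on the pair. 4-acetylphenyl member: `CC(=O)c1ccc([C:8]2=[C:10](Cl)[C:9](=[O:1])[C:6](=[O:4])[O:7]2)cc1>>CC(=O)c1ccc([C:8]([C:10](Cl)=[C:9]=[O:1])=[O:7])cc1.[C-:6]#[O+:4]` Chloro member: `Cl[C:8]1=[C:10](Cl)[C:9](=[O:1])[C:6](=[O:4])[O:7]1>>[O+:4]#[C-:6].Cl[C:8](=[O:7])[C:10](Cl)=[C:9]=[O:1]`

Taken from left to right as drawn, the one reaction is a loss of carbon monoxide from a furan-2,3-dione to an alpha-oxoketene and so is the other.

The single change between the two structures: the group on C8 is a 4-acetylphenyl group in the 4-acetylphenyl member and a chlorine atom in the chloro member. On the left-hand side of each reaction stands one molecule, a five-membered ring of O7, C6, C9, C10 and C8, with O4 as the carbonyl oxygen on C6 and O1 as the carbonyl oxygen on C9. On the right-hand side stand two molecules: carbon monoxide, made of C6 and O4, and an open chain running O7, C8, C10, C9, O1.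

In both members, two bonds break, O7-C6 and C6-C9. The right-hand side has no bond between atoms that are unbonded on the left. C10-C8 drops to a single bond. O7-C8 rises to a double bond, and C9-C10 rises to a double bond. C6-O4 rises to a triple bond, with a formal negative charge on C6 and a formal positive charge on O4.

The changed group sits directly on C8 on both sides, and C8 is an atom whose bonds change. On the right-hand side, C8 and its group belong to the open chain. O7-C6 has its end O7 bonded to C8, and C6-C9 is further off.

Two reaction energies within 1.0 kcal/mol of each other are too close to call; otherwise the more negative one is named as the lower; right-hand side less left-hand side, taken between the separate, relaxed molecules of the two sides: that is either member's reaction energy; what is compared throughout is the electronic reaction energy in the gas phase; structures are not part of the comparison: reactants and products are those optimised at B3LYP-D3(BJ)/def2-SVP for both levels.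

At M06-2X/def2-TZVP the 4-acetylphenyl member shows a reaction energy of 21.5 kcal/mol, the chloro member one of 7.8 kcal/mol: a difference of 13.7 kcal/mol, and the chloro member lies lower.

At ωB97M-V/def2-TZVP the reaction energy of the 4-acetylphenyl member is 20.1 kcal/mol and that of the chloro member 6.9 kcal/mol; the two differ by 13.2 kcal/mol, with the chloro member the lower.

The chloro member's reaction energy less the 4-acetylphenyl member's equals the energy of an exchange on paper, in which the chloro member's reaction runs forwards and the 4-acetylphenyl member's backwards.

Putting ωB97M-V/def2-TZVP in place of M06-2X/def2-TZVP shifts the 4-acetylphenyl member's reaction energy by -1.4 kcal/mol and the chloro member's by -0.9 kcal/mol: the difference goes from -13.7 kcal/mol to -13.2 kcal/mol, a change of 0.5 kcal/mol.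

Within the class (345 counted pairs from 238 reactions), by size, reaction energies shift by 0.6 kcal/mol in the median and differences change by 0.2 kcal/mol; eight in ten differences change by no more than 0.7 kcal/mol; of 197 pairs with a lower member at M06-2X/def2-TZVP, that member is still the lower at ωB97M-V/def2-TZVP in 184, the other one in none, and the call is too close in 13; that count includes this pair.

For a pair of the class that was not counted, no correction is applied: the difference at M06-2X/def2-TZVP is taken over at ωB97M-V/def2-TZVP, and eight times out of ten that misses by 0.7 kcal/mol or less; the ranking is kept in 184 of 197 ranked pairs; single reaction energies are shifted at least twice as much, 0.6 kcal/mol against 0.2 kcal/mol in the median; the 0.7 kcal/mol reflects how the differences scatter, not how accurate either level is.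

For this pair the rule is off by 0.5 kcal/mol, a miss within the 0.7 kcal/mol that covers eight pairs in ten; the chloro member stays the lower member, at M06-2X/def2-TZVP and at ωB97M-V/def2-TZVP.

How often such an estimate holds was counted on some computed cases of the class; for further cases it may hold less often.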